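`COC(=O)[C:2](C#N)=[N+:4]=[N-:5].CS[C:6]#[CH:8]`

Two bonds have to be made in this step, C2-C6 and N5-C8, and the reaction as drawn is `COC(=O)[C:2](C#N)=[N+:4]=[N-:5].CS[C:6]#[CH:8]>>COC(=O)[C@@:2]1(C#N)[N:4]=[N:5][CH:8]=[C:6]1SC`. The two partners add to each other whole: every atom of `COC(=O)[C:2](C#N)=[N+:4]=[N-:5]` and of `[CH:8]#[C:6]SC` reappears in `COC(=O)[C@@:2]1(C#N)[N:4]=[N:5][CH:8]=[C:6]1SC`. Two further changes stand in the same structures: C2-N4 drops to a single bond, and C6-C8 drops to a double bond. N4-N5 is drawn as a double bond on both sides. In the diazo compound, C2 carries the methyl ester group and the cyano group and is doubly bonded to N4; N4 bears the formal positive charge and the terminal N5 the formal negative charge. C6 and C8 are the two carbons of the alkyne: C6 carries the methylthio group, and C8 carries the terminal hydrogen. The product fixes the pairing of the ends: C2 is bonded to the sulfur-bearing C6, and N5 to the hydrogen-bearing C8. The step is thus a cycloaddition that links the ends of the three-atom diazo unit C2, N4, N5 to the two-atom alkyne unit C6, C8. The ring of the product holds five atoms, in the sequence C2, N4, N5, C8, C6, and C6 closes back onto C2. Its two double bonds are N4-N5 and C6-C8, and no formal charge remains. C2 now has four neighbours: the ester carbon, the cyano carbon, N4 and C6. It is drawn as a stereocentre. N5, a terminal atom in the diazo compound, now has two neighbours, N4 and C8. C8 keeps its hydrogen and C6 keeps its sulfur. The methyl groups of the ester and of the sulfur take part in no bond change. In the transition state the ester carbonyl group is s-cis to the reacting C2-N4 double bond, and at this saddle point the reacting atoms form a ring of five atoms.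

Each number in a solvent rests on single points at the gas-phase geometries, in electronic energy at B3LYP-D3(BJ)/def2-SVP, and is set against the gas phase; the barrier is counted from the complex of the two partners; up to 0.5 kcal/mol counts as about the same. The calculation finds a barrier of 20.8 kcal/mol in the gas phase. The conductor-like model raises the barrier by 1.8 kcal/mol in acetonitrile and raises it by 1.0 kcal/mol in toluene. SMD raises the barrier by 1.1 kcal/mol in acetonitrile and raises it by 0.4 kcal/mol in toluene: the second counts as about the same as in the gas phase. Between the conductor-like model and SMD the barrier differs most for acetonitrile: by 0.7 kcal/mol, SMD's being the lower. The charges are IAO charges. The labelled atoms are C2, N4 and N5 of the diazo unit and C6 and C8 of the alkyne as drawn, where C2-C6 and N5-C8 form, C2-N4 drops to a single bond and C6-C8 drops to a double bond. The labelled atoms bear 0.22 e less charge, whatever its sign, at the transition state than at the reactant end of the path. Of every 100 of the 7,221 steps computed alike whose labelled atoms bear over 0.10 e less charge, signs aside, at the transition state, acetonitrile in the conductor-like model lowers the barrier in 31, leaves it about the same in 37 and raises it in 32: this step is one of the 32 with the higher barrier; in SMD acetonitrile raises this step's barrier.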